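Student: How does this four-membered ring open, and how high is the climb on the way?

Tutor: Begin with the drawing: `CO[C@H:3]1[CH:7]=[C:1](C=O)[C:6]1=O>>CO/[CH:3]=[CH:7]\[C:1](C=O)=[C:6]=O`. On the left, C3 carries the methoxy group and a hydrogen, and it is bonded to C6, the ring carbon that carries the carbonyl oxygen. C1 carries the formyl group and is bonded to C6 as well. C7 carries a hydrogen. The ring double bond runs between C7 and C1, and the ring holds C3, C7, C1 and C6.

Now compare the right side. C6-C3 breaks. C7-C3 rises to a double bond. C1-C7 drops to a single bond. C6-C1 rises to a double bond, and C6 keeps its oxygen. The methoxy group stays on C3 and the formyl group stays on C1.

The step drawn here, read from left to right, is an electrocyclic ring opening of a cyclobutenone to a vinylketene.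

What would one expect with nothing but these structures in hand? The forecaster reasoned that all of these changes would run through a single transition state with no intermediate, and that the path should therefore run in one stage. The forecaster expected the methoxy group to turn inward toward the ketene end, and it reasoned that this inward turn would cost energy. The forecaster thought the formyl group would help a little, but it judged that this help would leave the penalty in place. The forecaster guessed a figure for the barrier from these two effects. The forecaster expected the transition state to be central, with the bond stretching and the turning of the ring ends each partly done.

Now walk along the path from the reactant end. Unless something else is named, an energy here is an electronic energy at B3LYP-D3(BJ)/def2-SVP in the gas phase, and a barrier is counted from the minimum at the reactant end of the path. Bond orders are Wiberg bond orders in the IAO basis and charges are IAO charges. The bond to watch is C6-C3: 3% into the stretch of the path in which the bonds change, the electronic energy at B3LYP-D3(BJ)/def2-SVP in the gas phase stands at 10.2 kcal/mol above the minimum at the reactant end of the path; C6-C3 is 1.69 Å long (bond order 0.83).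

Where does the transition state lie? The transition state lies at 49% of the stretch of the path in which the bonds change. The blind forecast that the transition state would be central holds: judged by how far the bond changes have come, the transition state is central.

How high is the top? The climb comes out as a barrier in electronic energy above the minimum at the reactant end of the path at B3LYP-D3(BJ)/def2-SVP in the gas phase that comes to 27.8 kcal/mol. Beside it stands a barrier in electronic energy above the minimum at the reactant end of the path at ωB97M-V/def2-TZVP//B3LYP-D3(BJ)/def2-SVP in the gas phase that comes to 32.2 kcal/mol. On the height of that barrier, the blind forecast of 32.0 kcal/mol for the barrier in electronic energy above the minimum at the reactant end of the path at B3LYP-D3(BJ)/def2-SVP in the gas phase was 4.2 kcal/mol too high. As for the shape of the path, the blind forecast that the path would run in one stage holds: the path runs in one stage.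

Past the top, C6-C3 is again the bond to watch: 98% into the stretch of the path in which the bonds change, the electronic energy at B3LYP-D3(BJ)/def2-SVP in the gas phase stands at 7.3 kcal/mol above the minimum at the reactant end of the path; C6-C3 is 2.46 Å long (bond order 0.09). The point at 98% of that stretch is not the path's end: its energy stands 26.3 kcal/mol above the minimum at the product end of the path. The calculation gives a reaction energy in electronic energy between the minima at the two ends of the path at B3LYP-D3(BJ)/def2-SVP in the gas phase that comes to -19.0 kcal/mol.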